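`[H]/[N:8]=[CH:3]/[CH:7](CC)[NH2:1]`

At the saddle point the reacting atoms form a ring of six: N8, C3, C7 and N1 from the heavy-atom skeleton, and the two migrating hydrogens H7 and H1 that bridge its middle carbons and its ends, respectively. The reactant `[H]/[N:8]=[CH:3]/[CH:7](CC)[NH2:1]` carries an imine at one terminus of this chain, with N8 doubly bonded to C3, and an amino group on the neighbouring carbon C7, which also bears the ethyl group and H7. In the product `[H]/[N:1]=[C:7](\CC)[CH2:3][NH2:8]` the two functions have exchanged places. Reading the drawn structures, two bonds break and two bonds form in the same step. C7-H7 breaks and C3-H7 forms, which carries a hydrogen from one carbon to its neighbour. N1-H1 breaks and N8-H1 forms, which carries a hydrogen between the two nitrogens. Alongside these transfers C7-N1 rises to a double bond and C3-N8 drops to a single bond. The whole change is `[H]/[N:8]=[CH:3]/[CH:7](CC)[NH2:1]>>[H]/[N:1]=[C:7](\CC)[CH2:3][NH2:8]`.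

The saddle point and the minima on both sides of it were optimised at B3LYP-D3(BJ)/def2-SVP in the gas phase, and every other level enters as a single point on those structures. What a case of this kind can show is limited to one matter. How much does the barrier of this double hydrogen transfer differ among the three levels applied to it? And does the energy separating the two isomeric imines differ as well? On the convention used throughout, barriers are counted from the minimum at the reactant end of the path; unless something else is named they are given in electronic energy, in the gas phase, at B3LYP-D3(BJ)/def2-SVP.

The shifts come before the absolute values. With the dispersion correction left off and the basis set kept, in electronic energy in the gas phase, the change from B3LYP-D3(BJ)/def2-SVP to B3LYP/def2-SVP//B3LYP-D3(BJ)/def2-SVP moves the barrier, counted from the minimum at the reactant end of the path, by 0.1 kcal/mol, which counts as about the same. For the remaining level, in electronic energy in the gas phase, the change from B3LYP-D3(BJ)/def2-SVP to M06-2X/def2-TZVP//B3LYP-D3(BJ)/def2-SVP raises the barrier, counted from the minimum at the reactant end of the path, by 3.0 kcal/mol.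

As for the heights themselves, the barrier in electronic energy above the minimum at the reactant end of the path in the gas phase, always with the saddle point and the minima on both sides as optimised at B3LYP-D3(BJ)/def2-SVP, comes to 48.9 kcal/mol at B3LYP-D3(BJ)/def2-SVP, 49.0 kcal/mol at B3LYP/def2-SVP and 51.9 kcal/mol at M06-2X/def2-TZVP.

The reaction energies are treated separately, in the same order of levels. For the geometry's own level the calculation finds a reaction energy of -2.7 kcal/mol in electronic energy between the minima at the two ends of the path at B3LYP-D3(BJ)/def2-SVP in the gas phase. The single point with the same basis set yields a reaction energy of -2.7 kcal/mol in electronic energy between the minima at the two ends of the path at B3LYP/def2-SVP//B3LYP-D3(BJ)/def2-SVP in the gas phase. The last entry is a reaction energy of -3.0 kcal/mol in electronic energy between the minima at the two ends of the path at M06-2X/def2-TZVP//B3LYP-D3(BJ)/def2-SVP in the gas phase.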